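The acetoxymethyl member: `CC(=O)OC[N+:5](=[CH2:3])[B-:2](F)(F)[CH2:8]/[CH:4]=[CH:6]/C>>CC(=O)OC[N:5]([CH2:3][C@H:6](C)[CH:4]=[CH2:8])[B:2](F)F`

The cyclopropyl member: `C/[CH:6]=[CH:4]/[CH2:8][B-:2](F)(F)[N+:5](C1CC1)=[CH2:3]>>C[C@H:6]([CH2:3][N:5](C1CC1)[B:2](F)F)[CH:4]=[CH2:8]`

The two reactions drawn here belong to one class: read from left to right, each is a transfer of the allyl group from boron to the imine carbon within the adduct of an allylborane with an imine, over a ring of six, giving an aminoborane.

The one change between the two structures is the group on N5: an acetoxymethyl group in the acetoxymethyl member, a cyclopropyl group in the cyclopropyl member. In the acetoxymethyl member, N5 carries a methylene whose oxygen belongs to an acetate ester; in the cyclopropyl member, N5 carries a carbon of a three-membered ring. The rest of each reactant is the same. N5, with a positive formal charge, has a double bond to the methylene carbon C3 and a single bond to B2, which has a negative formal charge and two fluorines. B2 also holds the methylene carbon C8, which is joined to the alkene carbon C4; the other alkene carbon, C6, bears a methyl group. In both reactions, C6-C3 forms and C8-B2 breaks. In the same step, C4-C8 rises to a double bond, while C6-C4 and N5-C3 each drop to a single bond. N5 is part of neither the bond that forms nor the bond that breaks; it is the neighbour of C3 on one side and of B2 on the other. Each product is an aminoborane: N5 holds C3, B2 and the varied group, B2 keeps its two fluorines, and C3 is joined to C6, which bears the methyl group and a vinyl group made of C4 and C8.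

Every barrier below is an electronic energy at B3LYP-D3(BJ)/def2-SVP; either member's barrier starts from the reactant at its lowest located minimum; no lower barrier is named where the two lie within 1.0 kcal/mol; both media use one set of geometries, optimised in the gas phase.

In the gas phase one finds a barrier of 2.8 kcal/mol for the acetoxymethyl member and of 6.6 kcal/mol for the cyclopropyl member, a gap of 3.8 kcal/mol with the acetoxymethyl member as the lower.

For the acetoxymethyl member the barrier in a conductor-like polarizable continuum model of acetonitrile is 4.4 kcal/mol, for the cyclopropyl member it is 8.7 kcal/mol; the gap is 4.3 kcal/mol, and the lower barrier is the acetoxymethyl member's.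

The barriers move by +1.6 kcal/mol for the acetoxymethyl member and by +2.1 kcal/mol for the cyclopropyl member between the gas phase and the conductor-like model of acetonitrile; the gap between the two, counted as the cyclopropyl member's barrier less the acetoxymethyl member's, changes from +3.8 kcal/mol to +4.3 kcal/mol, by 0.5 kcal/mol.

Over 213 counted pairs, made of 158 reactions of this class, by size, the median move is 2.0 kcal/mol for a barrier and 0.5 kcal/mol for a gap, and eight gaps of ten move by 1.0 kcal/mol or less; of the 136 pairs whose gap is called in the gas phase, the order in the conductor-like model of acetonitrile is the same in 119, the reverse in none and too close to call in 17; the class's count takes in this pair too.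

With a further pair of the class in view, carry the gap over from the gas phase to the conductor-like model of acetonitrile unchanged and allow 1.0 kcal/mol, which covers eight cases of ten; the barriers themselves move at least twice as far: 2.0 kcal/mol in the median against 0.5 kcal/mol; these numbers leave aside how near the continuum model comes to the truth.

The gap of this pair moves by 0.5 kcal/mol, which lies within the 1.0 kcal/mol that covers eight cases of ten; the pair's order holds: the acetoxymethyl member has the lower barrier in the gas phase and in the conductor-like model of acetonitrile.

How often such an estimate holds was counted on some computed cases of the class; for further cases it may hold less often.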